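Student: Which bonds change in this four-membered ring, and how high is the barrier of the step?

Tutor: Let us start from the drawing and from what sits at the reacting atoms: `Oc1ccc([C@H:1]2[CH:9]=[CH:5][CH2:4]2)cc1>>Oc1ccc(/[CH:1]=[CH:9]\[CH:5]=[CH2:4])cc1`. As drawn, from left to right, this step is an electrocyclic ring opening of a cyclobutene.

Take the reactant carbon by carbon. Its ring is made of four atoms: C1, C9, C5 and C4. C1 is the one substituted ring carbon. It carries a hydrogen and a benzene ring, and that benzene ring bears a hydroxyl group para to C1. C1 is also a stereocentre, drawn with a defined configuration. Next to it stands C9, and C9 is joined to C5 by the double bond of the ring. Each of these two alkene carbons carries one hydrogen and no other group. C4 is a methylene carbon with two hydrogens, and its bond to C1 closes the ring. The carbon with the aryl group and the methylene carbon are therefore neighbours, and the bond between them is the one to watch.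

Now for what changes. C1-C4 breaks, and that is the only bond lost. No pair of atoms that stood apart in the reactant becomes bonded. C1-C9 rises to a double bond, C5-C4 rises to a double bond, and C9-C5 drops to a single bond.

The product has no ring of its own beyond the benzene ring: it is an open diene with two new double bonds. C4 is now a terminal methylene end. C1 is an alkene carbon and no longer a stereocentre, and the new double bond at C1 is drawn with the benzene ring and C5 on the same side.

Barriers from the reactant at its lowest located minimum, in electronic energy, in the gas phase, on geometries optimised at B3LYP-D3(BJ)/def2-SVP.

+0.7 kcal/mol: by so much this step's barrier moves from M06-2X/def2-TZVP, 39.6 kcal/mol, to ωB97M-V/def2-TZVP, 40.3 kcal/mol.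

The 208 steps of its class computed alike show +0.3 kcal/mol in the median for that change, eight of ten between 0.0 kcal/mol and +0.9 kcal/mol: this step lies inside that span.

A small median move, +0.3 kcal/mol: on a next step of this class computed alike allow for 0.6 kcal/mol around the barrier at M06-2X/def2-TZVP with the median added: so near the sum came to the barrier at ωB97M-V/def2-TZVP in eight of ten or more of these steps.

For this step too the sum came within the allowance: 39.9 kcal/mol, 0.4 kcal/mol from its barrier at ωB97M-V/def2-TZVP.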